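The bonds that have to change in `CC[C@H:3]1[O:5][C:7](=O)[C:6]1(C)C>>CC[CH:3]=[C:6](C)C.O=[C:7]=[O:5]` are four: C6-C7 breaks, C3-O5 breaks, C6-C3 rises to a double bond and O5-C7 rises to a double bond. As drawn, from left to right, this step is a loss of carbon dioxide from a beta-lactone ([2+2] cycloreversion to an alkene). Nothing forms between atoms that were not already bonded: both bonds that gain order are bonds of the ring as drawn.

The reactant is a four-membered ring. Going round it, C3 is joined to O5, O5 to C7, C7 to C6, and C6 back to C3. C7 is the carbonyl carbon: it carries a doubly bonded oxygen outside the ring and is joined to the ring oxygen O5, so the ring holds an ester link. C6 is a quaternary carbon with two methyl groups and no hydrogen. C3 carries an ethyl group and one hydrogen, and it is the one stereocentre drawn. The two bonds that break share no atom: C6-C7 joins two carbons, and C3-O5 joins a carbon to the ring oxygen. C3 keeps C6 as its neighbour, C7 keeps O5, and the ring comes apart into two molecules. The ethyl group, the two methyl groups and the hydrogen on C3 take no part in the bond changes as drawn.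

The new molecules are an alkene and carbon dioxide. The alkene has its double bond between C3 and C6, with ethyl and hydrogen on C3 and two methyl groups on C6; the stereocentre at C3 is gone, and this alkene has no cis and trans forms. C7 ends as the carbon of carbon dioxide, doubly bonded to O5 and to the former carbonyl oxygen.

Barriers from the reactant at its lowest located minimum, in electronic energy, in the gas phase, on geometries optimised at B3LYP-D3(BJ)/def2-SVP. +4.9 kcal/mol: by so much this step's barrier moves from B3LYP-D3(BJ)/def2-SVP, 35.7 kcal/mol, to ωB97M-V/def2-TZVP, 40.6 kcal/mol. The class's own record, 166 steps computed alike: a median move of +6.4 kcal/mol, eight of ten from +4.3 kcal/mol to +8.0 kcal/mol: this step lies inside that span. What to allow for on a next step of this class computed alike: 2.1 kcal/mol around the barrier at B3LYP-D3(BJ)/def2-SVP with the class's median added, as in eight of ten or more of these steps. On this step itself 35.7 kcal/mol with the median added gives 42.1 kcal/mol, 1.5 kcal/mol from the 40.6 kcal/mol at ωB97M-V/def2-TZVP: within that allowance.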